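Let us put the ring on the board and read what is drawn. The reactant `O[CH:8]1[O:6][CH2:2][CH2:4]1` is a ring of four atoms: C8, O6, C2 and C4. C8 carries a hydroxyl group outside the ring and is bonded to the ring oxygen O6 as well, so it is a carbon with two oxygens on it. C2 and C4 are plain methylene groups. On the right of the arrow we have `[CH2:4]=[CH:8]O` and `[CH2:2]=[O:6]`. To get there, C2-C4 breaks and C8-O6 breaks, while C8-C4 rises to a double bond and C2-O6 rises to a double bond. The four reacting atoms are the ring itself, and they form the ring of four atoms at the transition state.

What would one expect from the drawing alone? The forecaster reasoned that the lone pair of the outer oxygen could feed C8 as the ring oxygen departs. It reasoned that this should make the bond from C8 to the ring oxygen the weak link, so that it would stretch ahead of the carbon-carbon bond. The forecaster thought the carbon-carbon bond would give way only in a distinct later phase, so that the path would run in two stages through one transition state. The forecaster argued that splitting two single bonds in one pass should be costly, and it expected the hydroxyl group to bring that cost down. With one bond expected to be largely gone and the other scarcely touched, the forecaster judged that the transition state would be central.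

Now we walk along the computed path. We fix our conventions before any number goes on the board: barriers are counted from the minimum at the reactant end of the path; unless something else is named they are given in electronic energy, in the gas phase, at B3LYP-D3(BJ)/def2-SVP; and the bond orders are of Wiberg's kind, in the IAO basis.

We look at the ring near the reactant end, with an eye on the two bonds that are to break: 2% into the stretch of the path in which the bonds change, the electronic energy at B3LYP-D3(BJ)/def2-SVP in the gas phase stands at 7.6 kcal/mol above the minimum at the reactant end of the path; C2-C4 is 1.54 Å long (bond order 1.00), C8-O6 is 1.60 Å long (0.83).

Next we go to the top of the profile and ask where the same two bonds stand there. Close to the summit, 49% into that stretch the energy stands at 55.6 kcal/mol; C2-C4 is 1.83 Å long (bond order 0.57), C8-O6 is 2.20 Å long (0.21). So C2-C4, which the forecaster pictured as scarcely touched, is further along here than expected.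

Where along this stretch is the saddle point itself? In the calculation, the transition state lies at 48% of the stretch of the path in which the bonds change. On its position, the blind forecast that the transition state would be central holds: judged by how far the bond changes have come, the transition state is central.

Which of the two breaking bonds goes ahead of the other? At the summit itself, at the transition state, C8-O6 is further along than C2-C4. Along the whole stretch we can mark where each bond passes its midpoint: C8-O6 reaches half of its change at 37% of the stretch of the path in which the bonds change, and C2-C4 reaches half of its change at 52% of that stretch. As to the sequence, the blind forecast that C8-O6 would change before C2-C4 along the path has the numbers leaning its way: they put C8-O6 ahead, though not by enough on every measure for a firm call.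

How many phases does the profile have? The forecast that the path would run in two stages does not hold: the path has a single stage.

That leaves the height. The climb from the ring to the saddle point comes out as a barrier of 55.7 kcal/mol in electronic energy above the minimum at the reactant end of the path at B3LYP-D3(BJ)/def2-SVP in the gas phase. A single-point energy on the same geometries yields a barrier of 57.8 kcal/mol in electronic energy above the minimum at the reactant end of the path at ωB97M-V/def2-TZVP//B3LYP-D3(BJ)/def2-SVP in the gas phase. For the height, then, the blind forecast of 50.0 kcal/mol for the barrier in electronic energy above the minimum at the reactant end of the path at B3LYP-D3(BJ)/def2-SVP in the gas phase was 5.7 kcal/mol too low.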